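`FC(F)(F)/[CH:9]=[CH:3]/[CH:2]=[CH2:8].O=C[CH:7]=[CH2:6]`

Two new bonds have to be made here: C8-C7 forms and C9-C6 forms. The diene `FC(F)(F)/[CH:9]=[CH:3]/[CH:2]=[CH2:8]` brings C8 and C9 as its two ends, and C9 carries the trifluoromethyl group. The alkene partner `O=C[CH:7]=[CH2:6]` brings C7, which bears the aldehyde group, and the methylene end C6. Of the old double bonds, C8-C2 drops to a single bond, C3-C9 drops to a single bond and C7-C6 drops to a single bond, while C2-C3 in the middle of the diene rises to a double bond. What comes out is the cyclohexene `O=C[C@H:7]1[CH2:8][CH:2]=[CH:3][C@@H:9](C(F)(F)F)[CH2:6]1`. At the saddle point the reacting atoms form a ring of six atoms, with the diene s-cis and the approach endo. The saddle point and the minima on both sides were optimised at B3LYP-D3(BJ)/def2-SVP, and every other level was applied as a single point to those structures.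

What a chemist wants from such a result is the height of the barrier. How high is it, and how does the number differ when another level is put on the same structures? A word on bookkeeping comes before any energy: barriers are counted from the separated molecules; unless something else is named they are given in electronic energy, in the gas phase, at B3LYP-D3(BJ)/def2-SVP.

At the geometry's own level the step has a barrier of 9.6 kcal/mol in electronic energy above the separated molecules at B3LYP-D3(BJ)/def2-SVP in the gas phase. With the dispersion term left out, the calculation gives a barrier of 19.5 kcal/mol in electronic energy above the separated molecules at B3LYP/def2-SVP//B3LYP-D3(BJ)/def2-SVP in the gas phase. The other small basis set yields a barrier of 9.5 kcal/mol in electronic energy above the separated molecules at B3LYP-D3(BJ)/6-31G(d)//B3LYP-D3(BJ)/def2-SVP in the gas phase. Next comes a barrier of 14.8 kcal/mol in electronic energy above the separated molecules at B3LYP-D3(BJ)/def2-TZVP//B3LYP-D3(BJ)/def2-SVP in the gas phase. Then there is a barrier of 11.9 kcal/mol in electronic energy above the separated molecules at PBE0-D3(BJ)/def2-TZVP//B3LYP-D3(BJ)/def2-SVP in the gas phase. The remaining entry is a barrier of 18.3 kcal/mol in electronic energy above the separated molecules at ωB97X-D/def2-TZVP//B3LYP-D3(BJ)/def2-SVP in the gas phase.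

Now the shifts against the geometry's own level, in the same order. At B3LYP-D3(BJ)/def2-SVP, in electronic energy, the D3(BJ) dispersion term lowers the barrier, counted from the separated molecules, by 9.9 kcal/mol. In electronic energy in the gas phase, the change from B3LYP-D3(BJ)/def2-SVP to B3LYP-D3(BJ)/6-31G(d)//B3LYP-D3(BJ)/def2-SVP moves the barrier, counted from the separated molecules, by 0.1 kcal/mol, which counts as about the same. In electronic energy in the gas phase, the change from B3LYP-D3(BJ)/def2-SVP to B3LYP-D3(BJ)/def2-TZVP//B3LYP-D3(BJ)/def2-SVP raises the barrier, counted from the separated molecules, by 5.3 kcal/mol. In electronic energy in the gas phase, the change from B3LYP-D3(BJ)/def2-SVP to PBE0-D3(BJ)/def2-TZVP//B3LYP-D3(BJ)/def2-SVP raises the barrier, counted from the separated molecules, by 2.4 kcal/mol. In electronic energy in the gas phase, the change from B3LYP-D3(BJ)/def2-SVP to ωB97X-D/def2-TZVP//B3LYP-D3(BJ)/def2-SVP raises the barrier, counted from the separated molecules, by 8.7 kcal/mol.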